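Start with the ring: at the saddle point of `FC(F)(F)[C:1]#[N+:4][O-:2].O=[N+]([O-])/[CH:8]=[CH:5]/C(F)(F)F>>O=[N+]([O-])[C@H:8]1[O:2][N:4]=[C:1](C(F)(F)F)[C@@H:5]1C(F)(F)F` the reacting atoms form a ring of five, with C1, N4 and O2 from one partner and C5 and C8 from the other.

Write the partners out. One is the nitrile oxide `[O-:2][N+:4]#[C:1]C(F)(F)F`: a chain of three atoms, C1 triple-bonded to N4 and N4 single-bonded to O2, with a formal plus on N4, a formal minus on O2 and a trifluoromethyl group on C1. The other is the nitroalkene `O=[N+]([O-])/[CH:8]=[CH:5]/C(F)(F)F`. Its double bond is C5-C8; C8 carries the nitro group and a hydrogen, C5 the trifluoromethyl group and a hydrogen.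

C1 and O2 are the ends of the chain, and C5 and C8 are the ends of the double bond, so there are two ways to join them. Which end goes to which? In this step, C1-C5 forms and O2-C8 forms. That puts the oxygen on the nitro-bearing carbon and the chain's carbon on the other alkene carbon.

Two new bonds, then, and no bond breaks outright. C5-C8 drops to a single bond. C1-N4 is drawn triple on the left and double on the right. O2-N4 is drawn single on both sides, and the formal charges on N4 and O2 are gone in the product.

The product `O=[N+]([O-])[C@H:8]1[O:2][N:4]=[C:1](C(F)(F)F)[C@@H:5]1C(F)(F)F` is a five-membered ring, read round as O2, N4, C1, C5, C8 and back to O2. Its one ring double bond is C1-N4. The nitro group stands on C8, and the two trifluoromethyl groups stand on the neighbouring ring atoms C1 and C5. C5 and C8 are stereocentres as drawn. No atom is lost: the product is the two partners joined.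

Each number in a solvent rests on single points at the gas-phase geometries, in electronic energy at B3LYP-D3(BJ)/def2-SVP, and is set against the gas phase; the barrier is counted from the complex of the two partners; up to 0.5 kcal/mol counts as about the same. The calculation gives the step a barrier of 12.1 kcal/mol in the gas phase. The conductor-like model leaves the barrier unchanged to the tenth of a kcal/mol in acetonitrile and leaves it unchanged to the tenth of a kcal/mol in toluene: both count as about the same as in the gas phase. SMD raises the barrier by 0.5 kcal/mol in acetonitrile and raises it by 0.8 kcal/mol in toluene: the first counts as about the same as in the gas phase. Between the conductor-like model and SMD the barrier differs most for toluene: by 0.8 kcal/mol, SMD's being the higher. N4 and O2 are the atoms drawn with formal charges in the nitrile oxide. The charges are IAO charges. The labelled atoms are C1, N4 and O2 of the nitrile oxide and C5 and C8 of the nitroalkene: at them C1-C5 and O2-C8 form, C5-C8 drops to a single bond, C1-N4 goes from triple to double as drawn, and O2-N4 is drawn single throughout. The labelled atoms bear 0.15 e less charge, whatever its sign, at the transition state than at the reactant end of the path. Take 100 steps computed alike whose labelled atoms bear over 0.10 e less charge, signs aside, at the transition state: acetonitrile in the conductor-like model lowers the barrier in 31 of them, leaves it about the same in 38 and raises it in 31; this step is among the 38 with about the same barrier; in SMD acetonitrile leaves this step's barrier about the same.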